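`C[C@:7]1([C:9]#[CH:6])[NH:8][CH2:3]1`

A methyl group and an ethynyl group sit on C7, a ring carbon of the aziridine in the reaction `C[C@:7]1([C:9]#[CH:6])[NH:8][CH2:3]1>>C[C:7]1=[C:9]=[CH:6][CH2:3][NH:8]1`. The steps of its class are taken from two public data sets and computed anew: those in which the same pattern of bonds between the same elements forms, breaks and changes in order. The reactant is a neutral molecule with a three-membered ring of C7, N8 and C3. N8 is an amine nitrogen that bears one hydrogen beside its two ring bonds. C3 is a methylene carbon, bonded to C7 and to N8 within the ring. C7 bears no hydrogen: its four bonds run to N8, to C3, to the methyl carbon and to C9, and it is the one stereocentre drawn. The ethynyl group is terminal, with C9 bonded to C7 and C6 bearing the alkyne hydrogen. The reacting atoms lie in two units, the ring and the triple bond, joined through the single bond between C7 and C9. One carbon-carbon bond breaks and one forms: C7-C3 breaks, which opens the ring at its carbon end, and C3-C6 forms, which attaches the methylene carbon to the terminal alkyne carbon. N8 stays bonded to both C3 and C7, and C7-N8 is drawn as a single bond on both sides. C9-C6, a triple bond in the reactant, is a double bond in the product. No hydrogen changes its atom as drawn. The product has a five-membered ring of N8, C7, C9, C6 and C3, in which C9 stands between two double bonds, one to C7 and one to C6, and C7 carries no stereo mark. Reactant and product are isomers, and neither carries a formal charge. Counted from the minimum at the reactant end of the path: electronic energies, gas phase, geometries from B3LYP-D3(BJ)/def2-SVP throughout. 73.0 kcal/mol at M06-2X/def2-TZVP, 71.9 kcal/mol at ωB97M-V/def2-TZVP: this step's barrier moves by -1.1 kcal/mol between the two. The 32 steps of its class computed alike show +1.2 kcal/mol in the median for that change, eight of ten between -1.4 kcal/mol and +1.7 kcal/mol: this step lies inside that span. For a next step of this class computed alike: add the class's median to the barrier at M06-2X/def2-TZVP and allow for 2.6 kcal/mol: in eight of ten or more of these steps the sum lay that near the barrier at ωB97M-V/def2-TZVP. On this step itself 73.0 kcal/mol with the median added gives 74.2 kcal/mol, 2.3 kcal/mol from the 71.9 kcal/mol at ωB97M-V/def2-TZVP: within that allowance; without the median added the miss is 1.1 kcal/mol; this step is one of the 32 steps counted.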